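Take the step `CCOC(=O)C[CH2:7][C@H:8](C)[O:1][C:2](SC)=[S:3]>>CCOC(=O)C/[CH:7]=[CH:8]\C.CS[C:2](=[O:1])[SH:3]` and read it atom by atom. C8 carries a methyl group, one hydrogen and O1. O1 joins C8 to C2, and C2 holds a methylthio group and the doubly bonded S3. Next to C8 sits C7, a carbon with H7, a second hydrogen and a methylene group that ties it to the ethyl ester.

What has to change to get from the left side to the right? Look at S3 and H7: H7-S3 forms. H7-C7 breaks, and C8-O1 breaks. C7-C8 rises to a double bond, O1-C2 rises to a double bond, and C2-S3 drops to a single bond. The ester group and the methyl group take no part in these changes as drawn. What do you have on the right, then? Two molecules: the alkene `C/[CH:8]=[CH:7]\CC(=O)OCC`, which keeps the ester arm and the methyl group, and `CS[C:2](=[O:1])[SH:3]`, which now holds the former H7 on S3.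

The step drawn here, read from left to right, is a Chugaev elimination.

At the saddle point of this step, the reacting atoms form a ring of six atoms: H7, S3, C2, O1, C8 and C7. That saddle point and the minima on both sides were optimised at B3LYP-D3(BJ)/def2-SVP. Three further levels are then applied to those same structures, each as a single point. So here is what you should ask. How high is the barrier at each level? How far apart are the numbers for this one saddle point? And what becomes of the reaction energy?

The level is B3LYP-D3(BJ)/def2-SVP in the gas phase, the energies are given in electronic energy and a barrier is counted from the reactant at its lowest located minimum, unless something else is named.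

Start with the shifts, one level at a time. What does the change to the first of the three levels do to the barrier? With B3LYP-D3(BJ)/def2-SVP as the reference, M06-2X/def2-TZVP//B3LYP-D3(BJ)/def2-SVP gives a barrier, counted from the reactant at its lowest located minimum, that is 5.8 kcal/mol higher, in electronic energy in the gas phase. And the second? With B3LYP-D3(BJ)/def2-SVP as the reference, ωB97M-V/def2-TZVP//B3LYP-D3(BJ)/def2-SVP gives a barrier, counted from the reactant at its lowest located minimum, that is 4.4 kcal/mol higher, in electronic energy in the gas phase. And the third? With B3LYP-D3(BJ)/def2-SVP as the reference, ωB97X-D/def2-TZVP//B3LYP-D3(BJ)/def2-SVP gives a barrier, counted from the reactant at its lowest located minimum, that is 2.6 kcal/mol higher, in electronic energy in the gas phase.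

Now you can take the barriers themselves, in the same order of levels: one set of structures, the saddle point and the minima on both sides as optimised at B3LYP-D3(BJ)/def2-SVP, gives a barrier in electronic energy above the reactant at its lowest located minimum in the gas phase of 37.6 kcal/mol at B3LYP-D3(BJ)/def2-SVP, 43.4 kcal/mol at M06-2X/def2-TZVP, 42.0 kcal/mol at ωB97M-V/def2-TZVP and 40.2 kcal/mol at ωB97X-D/def2-TZVP.

What about the two sides of the step? Begin again at the level of the geometries, which gives a 20.8 kcal/mol reaction energy between the separate, relaxed molecules of the two sides, in electronic energy at B3LYP-D3(BJ)/def2-SVP in the gas phase. Next comes a 17.7 kcal/mol reaction energy between the separate, relaxed molecules of the two sides, in electronic energy at M06-2X/def2-TZVP//B3LYP-D3(BJ)/def2-SVP in the gas phase. Then you have a 17.3 kcal/mol reaction energy between the separate, relaxed molecules of the two sides, in electronic energy at ωB97M-V/def2-TZVP//B3LYP-D3(BJ)/def2-SVP in the gas phase. The list closes with a 15.3 kcal/mol reaction energy between the separate, relaxed molecules of the two sides, in electronic energy at ωB97X-D/def2-TZVP//B3LYP-D3(BJ)/def2-SVP in the gas phase.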